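The organic partner is a dihydroquinolinone bearing a quinolone group, shown here with the ruthenium hydride complex that meets it: `O=c1[nH]c2ccccc2cc1[C@@H]1C[C:3](=[O:1])c2ccccc2N1.[RuH:4]<-1<-2<-3<-4<-5<-6([N](CC[NH2:5]6)S(=O)(=O)C)<-[c]6([cH]5[cH]1[c]4(C(C)C)[cH]2[cH]63)C>>O=c1[nH]c2ccccc2cc1[C@@H]1C[C@H:3]([OH:1])c2ccccc2N1.[Ru:4]<-1<-2<-3<-4<-56(<-[cH]7[cH]1[c]2([cH]3[cH]4[c]75C(C)C)C)[N](S(=O)(C)=O)CC[NH:5]6`. Both energies and geometries stem from OrbMol v2, which is a neural network potential. The partner enters the step at its ketone, C3-O1, whose carbon is bonded to a fused benzene ring; the adjacent carbon of that ring carries the ring nitrogen, and the ring carbon bonded to this nitrogen is a stereocentre bearing the quinolone group. The drawing shows a transfer of two hydrogens, one from ruthenium and one from nitrogen, to a carbonyl group. By the drawing, C3-H4 and O1-H5 form, and Ru4-H4 and N5-H5 break. At the start Ru4 holds cymene and a mesylated ethylenediamine, with H4 on the metal and H5 on N5. The end holds the alcohol of this skeleton, with C3 as a new stereocentre, and the amido form of the ruthenium complex. At the start and at the end the two molecules lie together as one complex.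

The forecaster saw the structures, the type of step, the method and a remark on the start, and no number. The forecaster judged the hydride on Ru4 a good donor, enriched by the cymene ring and the anionic sulfonamide nitrogen, and it reasoned that the mesyl group, though it drew density from the metal, stabilised the amido-bearing product and eased the loss of the hydrogens. It judged C3 a poor electrophile, conjugated to a benzene ring with an ortho amino donor, and expected this vinylogous amide character to raise the barrier and delay the saddle point relative to a simple ketone. It expected the first minimum to be a hydrogen-bonded complex, with N5-H5 donating to O1, which prepaid the orientation but deepened the reference point. It foresaw a concerted, asynchronous passage in which the hydride moved first and the proton followed almost without a barrier of its own. It therefore expected H4 to remain far from C3 in the transition structure and only a little stretched from Ru4. It reasoned that the step ran mildly uphill, with the conjugation of the carbonyl lost and the metal left electron-poor, though the amido nitrogen donated to the metal and the alcohol stayed hydrogen-bonded to nitrogen.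

Where does the hydride stand between Ru4 and C3? C3-H4 is 1.24 Å in the transition structure, and Ru4-H4 is 1.84 Å in the transition state. How did the forecast of this geometry hold? The guess of 1.52 Å for C3-H4 at the saddle turned out 0.28 Å too long, and the guess of 1.73 Å for Ru4-H4 at the transition state ended up 0.11 Å too short. And where is the proton between N5 and O1? N5-H5 reads 1.20 Å at the saddle point, and O1-H5 measures 1.29 Å at the saddle point. The hydride still bridges metal and carbon at the saddle point, nearer to carbon, while the proton is on the move. What becomes of the ketone and of the link from metal to nitrogen? At the transition state O1-C3 comes to 1.32 Å, and at the saddle point Ru4-N5 comes to 2.09 Å. What angles do the moving hydrogens make? At the saddle point the angle Ru4-H4-C3 comes to 154°, and at the transition state the angle N5-H5-O1 comes to 164°. Bond lengths at the start and the end are left out, as too few were checked. Is the passage one event or two? A stop on the way, at an ion pair in which only the hydride has moved, is not ruled out by this method, and it would mean a second saddle point.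

OrbMol v2 aims to copy ωB97M-V/def2-TZVPD, and a small network taught at this level on like steps corrected the electronic energies. The electronic energies hold no zero-point energy, and a hydrogen moves in this step. Barriers count from the first minimum, in gas-phase electronic energy. The step requires a climb of 22.8 kcal/mol to the saddle point. The start is one located arrangement of the partners, in one conformer, which need not be the lowest. The end lies 13.7 kcal/mol above the start, which leaves 9.1 kcal/mol for the reverse step. How did the forecast of these energies hold? The guess for the barrier, 10.5 kcal/mol, lay 12.3 kcal/mol too low, and for the end minus the start the forecast was 4.0 kcal/mol, 9.7 kcal/mol too low. Just this one step of the cycle was calculated.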